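The forecaster could see the two reactants, `[H]/N=[CH:3]/C` and `C[NH:7]C`, the two products, `[H]/N=[C:3](/C)[N:7](C)C` and `[H][H]`, and the list of bonds that change. It could see no length, no bond order and no energy from the calculation. Anyone can read the bookkeeping off the drawings. N7-C3 forms and H7-H3 forms. C3-H3 breaks and N7-H7 breaks. The four reacting atoms make a ring of four atoms at the transition state.

The forecaster reasoned that two strong bonds to hydrogen would have to be stretched at once in a small ring. It reasoned that a ring of this kind should get very little stabilisation from its electrons. The forecaster thought that the energy balance between the two sides would do nothing much to help the barrier. It expected some relief from the attack of N7 on the imine carbon, which should give H3 the character of a hydride meeting a proton-like H7. The forecaster concluded that the barrier would stay very high all the same.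

For the geometry, the forecaster pictured C3 as something like a tetrahedral adduct, with the new bond to nitrogen expected to be largely made. It argued that H3 could leave as hydride only from a carbon that nitrogen had attacked. The two hydrogens should, to the forecaster, be near each other but clearly further apart than in the dihydrogen product. From a developed carbon-nitrogen bond and a developed contact between the hydrogens, the forecaster inferred that the transition state would be late.

Bond orders (Wiberg, IAO basis) and IAO charges are ours, at B3LYP-D3(BJ)/def2-SVP on the geometries of the RGD1 data set. The saddle point and the energies are that set's own: electronic energies at B3LYP-D3/TZVP in the gas phase, each side as the set optimised it, each molecule on its own. The set assigned the saddle point to this reaction with a trained classifier, and it reports no path followed from it at a DFT level.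

The geometry comes before the energies. For the new bond to nitrogen the optimised saddle point has an N7-C3 distance of 1.58 Å at the transition state, and the forecast of 1.55 Å for N7-C3 came out 0.03 Å too short, which counts as a hit. Between the two hydrogens the same structure shows an H7-H3 distance of 1.36 Å; here the forecast of 1.00 Å for H7-H3 came out 0.36 Å too short. The two breaking bonds appear with a C3-H3 distance of 1.89 Å and an N7-H7 distance of 1.11 Å.

The bond orders say how much of each change is done. At carbon, N7-C3 has made 72% of its change in bond order, and C3-H3 has made 72% of its change in bond order. On the hydrogen side of the ring, N7-H7 has made 32% of its change in bond order, and H7-H3 has made 22% of its change in bond order. Over the whole ring, on average the four forming and breaking bonds stand at 50% of their change in bond order. As to where the saddle point stands between the two sides, the blind forecast that the transition state would be late does not hold: the transition state is central.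

Now the energies. The balance between the two sides is a reaction energy of 2.5 kcal/mol. For the way back the calculation has a reverse barrier above the separate products that comes to 66.2 kcal/mol. In the forward direction the climb comes out as a barrier above the separate reactants that comes to 68.7 kcal/mol. The blind forecast of 80.0 kcal/mol for the barrier came out 11.3 kcal/mol too high.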